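Let us start, as always, with what is drawn. The small partner is `[CH:5]#[N+:2][O-:3]`: a chain of three heavy atoms in which C5 carries one hydrogen, N2 in the middle bears the formal positive charge and O3 at the end bears the negative one. The other partner is `C=CC(=O)OC[CH:8]=[CH2:7]`. You see two carbon-carbon double bonds in it. One sits directly next to the ester carbonyl group. The other, C8-C7, belongs to the allyl part and is separated from the ester oxygen by a methylene group. Which of them reacts here? The labels tell you: it is the allyl one. C7 is its terminal methylene end, and C8 is the inner carbon that holds the methylene group leading to the ester.

Now look at the product, `C=CC(=O)OC[C@@H:8]1[CH:5]=[N:2][O:3][CH2:7]1`. C5-C8 forms and O3-C7 forms, so a ring closes, and the drawn ring has five members. C5-N2 drops to a double bond, and C8-C7 drops to a single bond. The double bond next to the carbonyl group is carried through untouched. C8 ends up as a stereocentre, holding the ester side chain, and C7 ends up next to the ring oxygen.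

What is open? How high is the climb? Where on the path does the transition state lie? And how do the two new contacts stand at the two ends of the path?

Two conventions before any number. On energies, what follows is electronic energy at B3LYP-D3(BJ)/def2-SVP in the gas phase wherever nothing else is named, with each barrier counted from the complex of the two partners. On bonding, the bond orders are of Wiberg's kind, in the IAO basis.

Begin at the reactant end and look at the two gaps that have to close, carbon to carbon and oxygen to carbon. In the calculation, 2% into the stretch of the path in which the bonds change, the electronic energy at B3LYP-D3(BJ)/def2-SVP in the gas phase stands at 11.9 kcal/mol above the complex of the two partners; C5-C8 is 2.62 Å long (bond order 0.05), O3-C7 is 2.61 Å long (0.05).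

How many stages does the path have from there? The computed profile settles it: the path has a single stage. At its top the reacting atoms form a ring of five atoms. And where is that top? Following the path, the transition state comes at 34% of the stretch of the path in which the bonds change. How is that to be graded? Here, judged by how far the bond changes have come, the transition state is early.

How high is the top, then? The optimised saddle point corresponds to an 18.2 kcal/mol barrier in electronic energy above the complex of the two partners at B3LYP-D3(BJ)/def2-SVP in the gas phase. A second energy evaluation on the same geometry yields a 20.5 kcal/mol barrier in electronic energy above the complex of the two partners at ωB97M-V/def2-TZVP//B3LYP-D3(BJ)/def2-SVP in the gas phase.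

You will want a marker for each new bond on the way across. For the carbon-carbon one, C5-C8 is half changed at 46% of the stretch of the path in which the bonds change. For the oxygen-carbon one, O3-C7 is half changed at 55% of that stretch.

Finally go to the product end. Look again at the same two distances, now as ring bonds, and at where the energy stands relative to the starting complex. There, 97% into the stretch of the path in which the bonds change, the electronic energy at B3LYP-D3(BJ)/def2-SVP in the gas phase stands at 24.5 kcal/mol below the complex of the two partners; C5-C8 is 1.55 Å long (bond order 0.96), O3-C7 is 1.66 Å long (0.84).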